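Student: How high is the barrier when `[H]/N=C(\C)OCC=O` rearranges to `C=CONC(C)=O`, and what does the transition state look like?

Let us begin with what the forecaster could see. It had the two drawn structures, the list of the bonds that change, and the kind of answer that was wanted. It had no energy, no length and no bond order from any calculation.

The labelled reaction is `[H]/[N:7]=[C:4](\C)[O:2][CH2:9][CH:3]=[O:8]>>C[C:4]([NH:7][O:8][CH:3]=[CH2:9])=[O:2]`. The drawn structures already tell what has to happen. The chain runs N7, C4, O2, C9, C3, O8. N7-O8 forms between the two ends of that chain, and O2-C9 breaks in its middle. The reacting atoms form a ring of six atoms at the saddle point. In the drawing, C4-N7 drops to a single bond, C4-O2 rises to a double bond, C9-C3 rises to a double bond, and C3-O8 drops to a single bond.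

From here the forecaster reasoned about the strengths of the bonds. It reasoned that the carbon-oxygen single bond to be given up is strong and that the nitrogen-oxygen bond to be made is weak. The lone pairs on the two heteroatoms were expected to repel each other on approach. The forecaster judged the aldehyde oxygen to be a poor partner for the attacking nitrogen, so the new bond should give back stabilisation only toward the end. The relief from the new amide carbonyl group was expected to arrive only beyond the saddle point. The forecaster concluded that the climb would exceed that of an all-carbon analogue. On the same reasoning the forecaster expected a late transition state, in which the breaking bond would have to stretch considerably while the new contact would still be longer than a finished bond.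

Now to the calculation, geometry to begin with. The bond that forms ends with an N7-O8 distance of 1.38 Å at the product end of the path, and the optimised saddle point has an N7-O8 distance of 1.94 Å at the transition state. The forecast of 1.85 Å for N7-O8 came out 0.09 Å too short, which counts as a hit. The bond that breaks starts from an O2-C9 distance of 1.42 Å at the reactant end of the path, and the saddle point shows an O2-C9 distance of 2.28 Å at the transition state. For this second length, the forecast of 2.05 Å for O2-C9 came out 0.23 Å too short.

How far have the two bonds come at that point? A convention is needed here: by bond order is meant the Wiberg bond order in the IAO basis, by charge the IAO charge, at B3LYP-D3(BJ)/def2-SVP. By that count N7-O8 stands at 43% of its change in bond order at the transition state, while O2-C9 stands at 76% of its change in bond order. Moreover, on average the two forming and breaking bonds stand at 60% of their change in bond order. Concerning the position of the saddle point along the path, the blind forecast that the transition state would be late does not hold: the saddle point is central.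

That leaves the energy. To fix the terms, energies are given in electronic energy at ωB97M-V/def2-TZVP//B3LYP-D3(BJ)/def2-SVP in the gas phase, unless something else is named, and a barrier is counted from the minimum at the reactant end of the path. The product lies at a reaction energy of 34.7 kcal/mol in electronic energy between the minima at the two ends of the path at ωB97M-V/def2-TZVP//B3LYP-D3(BJ)/def2-SVP in the gas phase. The climb itself comes out as a 74.6 kcal/mol barrier in electronic energy above the minimum at the reactant end of the path at ωB97M-V/def2-TZVP//B3LYP-D3(BJ)/def2-SVP in the gas phase. On the height of that climb, the blind forecast of 42.0 kcal/mol for the barrier in electronic energy above the minimum at the reactant end of the path at ωB97M-V/def2-TZVP//B3LYP-D3(BJ)/def2-SVP in the gas phase came out 32.6 kcal/mol too low.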